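Which bonds change in this step, and between which atoms: `C[N+:1]([C-:6](C1OCCO1)[CH:9]=[CH2:4])=[CH2:3]>>C[N:1]1[C:6](C2OCCO2)=[CH:9][CH2:4][CH2:3]1`?

Start with the groups around the reacting atoms as drawn. C3 is a methylene end, double-bonded to the cationic nitrogen N1, which also carries a methyl group. C4 is a second methylene end, the terminus of the vinyl group, double-bonded to C9. C9 is attached to C6, the carbon with the formal negative charge, and C6 also bears a dioxolane ring through that ring's carbon between its two oxygens.

The step drawn here, read from left to right, is a 1,5-electrocyclisation of a C-vinyl azomethine ylide.

The left side is one molecule, neutral overall, with its positive and negative formal charges on neighbouring atoms, N1 and C6. The right side is also one molecule, now with no formal charges at all and with a new five-membered ring that holds one nitrogen and four carbons. The atoms of this ring are N1, C6, C9, C4 and C3 in that order. The one new bond is C3-C4, and it closes the ring. No atom parts from another in the drawing. N1-C3 drops to a single bond, and C9-C4 drops to a single bond. C6-C9 rises to a double bond, which places the dioxolane ring on an alkene carbon of the product, while C3 and C4 are both ring methylene groups there.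

A reaction energy here is the product side's energy less the reactant side's, taken between the reactant and the product, each at its lowest located minimum; geometries, harmonic frequencies and energies are all computed at B3LYP-D3(BJ)/def2-SVP in the gas phase; in this class one molecule becomes another.

This step has an electronic reaction energy of -39.8 kcal/mol; with zero-point energy it stands at -37.9 kcal/mol: a correction of +1.9 kcal/mol.

Every vibration keeps some energy even at absolute zero, its zero-point energy; the number of molecules stays the same, so no free motion is traded for vibration: the correction comes from vibrations that have grown stiffer or softer.

For the 14,077 computed steps of whatever class in which one molecule becomes another, the largest with 26 non-hydrogen atoms, the corrections have their median at 0.0 kcal/mol; -0.9 kcal/mol to +1.8 kcal/mol holds four in five; for any such step of a class not counted here the electronic reaction energy stands as the estimate; margin 1.8 kcal/mol.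

Within the class, over 124 counted steps, the correction has its median at +2.1 kcal/mol; +1.8 kcal/mol to +2.5 kcal/mol holds four of five; this step's own correction lies inside that range.

For a further step of the class: add 2.1 kcal/mol to its electronic reaction energy to obtain the one with zero-point energy; margin 0.4 kcal/mol, that range's farthest reach from its median; what the margin covers is the correction's spread, not the error of a reaction energy.

Here the rule by the count of molecules leaves -39.8 kcal/mol as it stands, and the calculation gives -37.9 kcal/mol: a gap of 1.9 kcal/mol, outside that rule's margin of 1.8 kcal/mol.

By the class's median, -39.8 kcal/mol plus 2.1 kcal/mol, the estimate for this step is -37.7 kcal/mol: a gap of 0.2 kcal/mol to the computed -37.9 kcal/mol, inside the class's margin of 0.4 kcal/mol; the nearer estimate is the class's.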